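Two bonds have to be made in `C[C:7](C#N)=[N+:9]=[N-:8].C/[N:6]=[CH:2]/CC(F)F>>C[C@:7]1(C#N)[N:9]=[N:8][N:6](C)[C@@H:2]1CC(F)F`: C7-C2 and N8-N6. In the same step, C7-N9 drops to a single bond, and C2-N6 drops to a single bond as well. C7 carries a methyl group and a cyano group, N6 carries a methyl group, and C2 carries a difluoroethyl chain. The product holds a ring of five atoms: C7, N9, N8, N6 and C2. As drawn, from left to right, this step is a 1,3-dipolar cycloaddition of a diazo compound to an imine.

How high is the saddle point between the two separated molecules and this ring? And what number stands for that height when the kind of energy or the level of theory changes? To begin with a fixed convention, here the level is ωB97M-V/def2-TZVP//B3LYP-D3(BJ)/def2-SVP in the gas phase, energies are told in electronic energy and a barrier is measured from the separated molecules, save where something else is named. On that footing, the calculation finds a 19.8 kcal/mol barrier above the separated molecules, in electronic energy at ωB97M-V/def2-TZVP//B3LYP-D3(BJ)/def2-SVP in the gas phase.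

The bare electronic energy is the starting point of a series of kinds of energy. Zero-point energy comes in next, and the step then shows a 21.4 kcal/mol barrier above the separated molecules, in electronic energy with zero-point energy at ωB97M-V/def2-TZVP//B3LYP-D3(BJ)/def2-SVP in the gas phase. Enthalpy takes the series on to a 20.4 kcal/mol barrier above the separated molecules, in enthalpy at ωB97M-V/def2-TZVP//B3LYP-D3(BJ)/def2-SVP in the gas phase. Free energy then brings a 36.1 kcal/mol barrier above the separated molecules, in free energy (harmonic, 1 atm) at ωB97M-V/def2-TZVP//B3LYP-D3(BJ)/def2-SVP in the gas phase.

The treatment of low modes after Grimme gives each vibration an entropy between that of a harmonic oscillator and that of a free rotor, the closer to the rotor the softer the vibration, while zero-point energy and enthalpy stay harmonic. With this treatment, the saddle point stands at a 36.1 kcal/mol barrier above the separated molecules, in free energy (low modes after Grimme, 1 atm) at ωB97M-V/def2-TZVP//B3LYP-D3(BJ)/def2-SVP in the gas phase. The standard state is the remaining choice, and the harmonic treatment gives a 34.2 kcal/mol barrier above the separated molecules, in free energy (harmonic, 1 M) at ωB97M-V/def2-TZVP//B3LYP-D3(BJ)/def2-SVP in the gas phase. The treatment after Grimme gives a 34.3 kcal/mol barrier above the separated molecules, in free energy (low modes after Grimme, 1 M) at ωB97M-V/def2-TZVP//B3LYP-D3(BJ)/def2-SVP in the gas phase.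

The structures can also stay as they are while the level of theory changes. On the geometries optimised at B3LYP-D3(BJ)/def2-SVP, the saddle point's and those of the minima on both sides, the barrier in electronic energy above the separated molecules in the gas phase comes to 16.2 kcal/mol at B3LYP-D3(BJ)/def2-SVP, 21.9 kcal/mol at M06-2X/def2-TZVP, 20.0 kcal/mol at ωB97X-D/6-311+G(d,p) and 19.8 kcal/mol at ωB97M-V/def2-TZVP. Against the geometry's own level, from B3LYP-D3(BJ)/def2-SVP to M06-2X/def2-TZVP//B3LYP-D3(BJ)/def2-SVP the barrier, counted from the separated molecules, rises by 5.7 kcal/mol; both barriers are in electronic energy in the gas phase. The remaining comparison runs the same way: from B3LYP-D3(BJ)/def2-SVP to ωB97X-D/6-311+G(d,p)//B3LYP-D3(BJ)/def2-SVP the barrier, counted from the separated molecules, rises by 3.8 kcal/mol; both barriers are in electronic energy in the gas phase.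

Beyond the saddle point lies the ring. The step ends with a -10.2 kcal/mol reaction energy between the minima at the two ends of the path, in electronic energy at B3LYP-D3(BJ)/def2-SVP in the gas phase. The same path shows a -15.5 kcal/mol reaction energy between the minima at the two ends of the path, in electronic energy at ωB97M-V/def2-TZVP//B3LYP-D3(BJ)/def2-SVP in the gas phase.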